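`O=[c:9]1[o:2][n:4][c:3](-[c:7]2ccccc2C(F)(F)F)[o:6]1>>O=[C:9]=[O:2].FC(F)(F)c1cccc[c:7]1[N:4]=[C:3]=[O:6]`

`O=[c:9]1[o:2][n:4][c:3](-[c:7]2ccccc2Cc2ccccc2)[o:6]1>>O=[C:9]=[O:2].c1ccc(Cc2cccc[c:7]2[N:4]=[C:3]=[O:6])cc1`

The pair shown is made of two reactions of a single class: from left to right as drawn, a loss of carbon dioxide from a dioxazolone to an isocyanate (the Lossen type) each time.

The trifluoromethyl member and the benzyl member share one reacting core. On the left-hand side of each stands a single molecule: a five-membered ring of C9, O2, N4, C3 and O6, with C9 carrying a further oxygen outside the ring and C3 carrying a benzene ring through C7. On the right-hand side of each stand two molecules: carbon dioxide, which holds C9, O2 and that further oxygen, and an aryl isocyanate, in which the chain of N4, C3 and O6 is attached to C7. The bond changes are the same in the two reactions. C7-N4 forms, a bond absent from the left-hand side, where N4 and C7 are joined only through C3. C7-C3, N4-O2 and C9-O6 break. In the isocyanate C3-O6 rises to a double bond, and in carbon dioxide O2-C9 rises to a double bond. The one changed group is the substituent on the benzene ring: a trifluoromethyl group in the trifluoromethyl member, and in the benzyl member a benzyl group, a methylene carbon carrying a phenyl ring. On the left-hand side this group stands on the ring carbon next to C7, an atom whose bonds change. On the right-hand side it stands on that same carbon, and C7 bears N4 in place of C3.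

The structures of reactants and products were optimised once, at B3LYP-D3(BJ)/def2-SVP, and their harmonic frequencies come from that level too; both reaction energies are defined alike: the difference between the separate, relaxed molecules of the two sides, with the left-hand side subtracted; only the kind of energy changes; level and medium stay B3LYP-D3(BJ)/def2-SVP and the gas phase; reaction energies are ranked with their signs, the more negative being the lower, and not ranked at 1.0 kcal/mol or less apart; in the free energies the temperature is 298.15 K and each molecule is an ideal gas at 1 atm; two product molecules have more free motion than the one reactant had, and only the free energy counts that gain of entropy.

Taken in electronic energy, the reaction energy is -46.4 kcal/mol in the trifluoromethyl member's case and -42.9 kcal/mol in the benzyl member's: a difference of 3.5 kcal/mol, and the trifluoromethyl member lies lower.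

The reaction energies in free energy are -60.5 kcal/mol (the trifluoromethyl member) and -57.1 kcal/mol (the benzyl member); the difference comes to 3.4 kcal/mol, and the lower value belongs to the trifluoromethyl member.

On paper, the benzyl member's reaction forwards and the trifluoromethyl member's backwards add up to an exchange, whose energy is the benzyl member's reaction energy less the trifluoromethyl member's.

The shifts from electronic energy to free energy are -14.1 kcal/mol (the trifluoromethyl member) and -14.2 kcal/mol (the benzyl member); that takes the difference from +3.5 kcal/mol to +3.4 kcal/mol: a change of 0.1 kcal/mol.

From 190 reactions of this class 269 pairs were formed and counted: 0.3 kcal/mol is the median size of a difference's change, 14.1 kcal/mol that of a reaction energy's shift; in eight pairs out of ten the change is 0.6 kcal/mol or less; a lower member can be named in electronic energy in 104 pairs: in free energy the same member is lower in 93, the other in none, and the call is too close in 11; that count includes this pair.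

If the pair is a new one of this class, the difference in electronic energy is kept as the estimate in free energy, with 0.6 kcal/mol either way covering eight cases out of ten; in 93 of the 104 ranked pairs the lower member stays the same; one reaction energy alone shifts by 14.1 kcal/mol in the median, at least double the 0.3 kcal/mol of a difference; the accuracy of the harmonic treatment is not what these counts test.

This pair's own difference changes by 0.1 kcal/mol between the two settings, within the rule's 0.6 kcal/mol; the trifluoromethyl member stays the lower member, in electronic energy and in free energy.

How often such an estimate holds was counted on some computed cases of the class; for further cases it may hold less often.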